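What can be read off the drawings alone? The methyl member is `C/[CH:4]=[CH:8]\[C:7](C)=[CH:5]/C`, the amino member `C/[CH:5]=[C:7](C)\[CH:8]=[CH:4]/N`. In each, four labelled carbons make up a conjugated chain with C4 and C5 as its two termini and C8 and C7 between them. C5 bears a methyl group and C7 bears a methyl group in both. The one thing that varies is the group on C4, a methyl group or an amino group. C4 is itself one of the two atoms that gain a bond. In the products, `C[CH:4]1[CH:8]=[C:7](C)[CH:5]1C` and `C[CH:5]1[CH:4](N)[CH:8]=[C:7]1C`, a ring of four atoms has closed. The new bond C4-C5 forms, C7-C5 and C8-C4 each drop to a single bond, and C7-C8 rises to a double bond.

What would somebody who has only these drawings say about the barriers? The forecaster reasoned that the closure twists both termini in the same sense and that the group on C4 would have to turn inward in either member. For the methyl group it expected a spatial cost from this turning and nothing of weight beyond that. The forecaster argued that the nitrogen lone pair should stabilise the open reactant by conjugation with the chain, a stabilisation that would vanish once C4 is saturated. It reasoned further that a lone pair turned inward would repel the density of the forming bond. The forecaster concluded that the methyl member should have the distinctly smaller barrier.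

Before any energy can be weighed, its convention has to be known: unless something else is named, an energy here is an electronic energy at B3LYP-D3/TZVP in the gas phase, and a barrier is counted from the reactant as the data set optimised it on its own. The energies are the RGD1 data set's own, at B3LYP-D3/TZVP; the set assigned each saddle point to its reaction with a trained classifier and reports no path followed from any of them at a DFT level; bond orders and charges are ours, at B3LYP-D3(BJ)/def2-SVP on the data set's geometries.

Which member has which barrier? The calculation gives a clear reply: the blind forecast that the methyl member would have the lower barrier holds: the barrier in electronic energy at B3LYP-D3/TZVP in the gas phase (above the reactant as the data set optimised it on its own) for the methyl member, 53.0 kcal/mol, is lower than that for the amino member, 56.9 kcal/mol. How wide is the gap? According to the calculation, the barrier in electronic energy at B3LYP-D3/TZVP in the gas phase (above the reactant as the data set optimised it on its own) of the amino member lies 3.9 kcal/mol above that of the methyl member. On the size of that gap: the blind forecast of 6.0 kcal/mol for the gap by which the methyl member would lie below the other, both barriers taken in electronic energy at B3LYP-D3/TZVP in the gas phase (above the reactant as the data set optimised it on its own), came out 2.1 kcal/mol too large.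

What does the saddle point look like in each member? A measure has to be fixed for that: the bond orders are of Wiberg's kind, in the IAO basis, at B3LYP-D3(BJ)/def2-SVP on the data set's geometries. The bond to ask about is the one that C4 gains. The calculation finds that C5-C4 stands at 54% of its change in bond order at the transition state of the methyl member, and that C4-C5 stands at 49% of its change in bond order at the transition state of the amino member. On the position of the saddle point, the transition state is central in both members.

What remains to be known is the energy of the ring against the open chain. The calculation finds that the reaction energy in electronic energy at B3LYP-D3/TZVP in the gas phase (between the molecules of the two sides, each as the data set optimised it on its own) for the methyl member, 9.9 kcal/mol, is lower than that for the amino member, 15.4 kcal/mol.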